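Look at what sits on and next to the reacting atoms in `O=c1o[cH:8][cH:5][cH:3][cH:7]1.O=C1C[C:9](=[CH2:1])C(=O)O1>>O=C1C[C@@:9]2(C(=O)O1)[C@H:7]1C(=O)O[C@H:8]([CH:5]=[CH:3]1)[CH2:1]2`. The step drawn here, read from left to right, is a Diels-Alder reaction of a 2-pyrone with an alkene.

Start with the pyrone, `O=c1o[cH:8][cH:5][cH:3][cH:7]1`. What is in its ring? Six atoms: the ring oxygen, the lactone carbonyl carbon, and the four carbons C8, C5, C3 and C7, each bearing one hydrogen. Which of these react? The two ends of that chain of four. C8 carries the ring oxygen directly, and C7 is bonded to the carbonyl carbon.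

Now the alkene, `O=C1C[C:9](=[CH2:1])C(=O)O1`. It is a five-membered cyclic anhydride with a methylene end, C1, which bears two hydrogens and is doubly bonded to the ring carbon C9. What stands on C9? It bears no hydrogen; it is bonded to one anhydride carbonyl carbon and to the ring methylene group.

Which bonds change? Two bonds form: C7-C9 and C8-C1. Written with localised double bonds, the pyrone has them at C7-C3 and C5-C8. Each of these drops to a single bond, and C3-C5 rises to a double bond. C9-C1 also drops to a single bond.

What is new in the product, `O=C1C[C@@:9]2(C(=O)O1)[C@H:7]1C(=O)O[C@H:8]([CH:5]=[CH:3]1)[CH2:1]2`? A six-membered carbon ring runs through C7, C3, C5, C8, C1 and C9, with its double bond at C3-C5, and the lactone now bridges C7 and C8 through the carbonyl carbon and the ring oxygen. C9 is a spiro carbon bonded to four carbons, shared with the intact anhydride ring.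

Gas phase, electronic energies, barriers from the separated molecules; the geometries come from B3LYP-D3(BJ)/def2-SVP. -11.5 kcal/mol: by so much this step's barrier moves from B3LYP/def2-SVP, 22.1 kcal/mol, to B3LYP-D3(BJ)/def2-SVP, 10.6 kcal/mol. Its class, 31 steps computed alike, has a median of -12.5 kcal/mol for that change, with eight of ten from -13.8 kcal/mol to -11.2 kcal/mol: this step lies inside that span. What to allow for on a next step of this class computed alike: 1.3 kcal/mol around the barrier at B3LYP/def2-SVP with the class's median added, as in eight of ten or more of these steps. On this step itself 22.1 kcal/mol with the median added gives 9.6 kcal/mol, 1.0 kcal/mol from the 10.6 kcal/mol at B3LYP-D3(BJ)/def2-SVP: within that allowance.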